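`CS[C@H]1[C@@H](C)[C@@H:3]2[C:4](=O)[O:1][C@H:2]1[CH:6]=[CH:9]2`

Do C3-C4 and C2-O1 have to break in `CS[C@H]1[C@@H](C)[C@@H:3]2[C:4](=O)[O:1][C@H:2]1[CH:6]=[CH:9]2>>O=[C:4]=[O:1].CS[C@H]1[C@@H](C)[CH:3]=[CH:9][CH:6]=[CH:2]1`, and what has to be made in their place? The step drawn here, read from left to right, is a retro-Diels-Alder loss of carbon dioxide from the bicyclic adduct of a 2-pyrone and an alkene.

C3-C4 and C2-O1 are the two bonds that break. What is made are double bonds between atoms already joined: C3-C9 and C6-C2 each rises to a double bond, O1-C4 rises to a double bond, and C9-C6 drops to a single bond.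

What surrounds these atoms in the reactant? `CS[C@H]1[C@@H](C)[C@H:3]2[CH:9]=[CH:6][C@@H:2]1[O:1][C:4]2=O` is a bicycle with C2 and C3 as its bridgeheads, each bearing one hydrogen. Three bridges of two atoms link them. In the first, C4 carries a carbonyl oxygen and is bound to C3, while O1 is bound to C2. In the second, C6 on C2 and C9 on C3 share a double bond. The third is a saturated pair of carbons: the one on C2 bears a methylthio group, and the one on C3 bears a methyl group.

What is new in the products? C3 and C2 are now the two ends of a diene in the six-membered carbon ring of `CS[C@@H]1C=CC=C[C@@H]1C`, and carbon dioxide is C4 with its two oxygens.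

Barriers from the reactant at its lowest located minimum, in electronic energy, in the gas phase, on geometries optimised at B3LYP-D3(BJ)/def2-SVP. From B3LYP-D3(BJ)/def2-SVP to B3LYP-D3(BJ)/def2-TZVP this step's barrier goes from 31.6 kcal/mol to 28.9 kcal/mol: by -2.7 kcal/mol. The 244 steps of its class computed alike show -2.4 kcal/mol in the median for that change, eight of ten between -3.0 kcal/mol and -1.9 kcal/mol: this step lies inside that span. What to allow for on a next step of this class computed alike: 0.6 kcal/mol around the barrier at B3LYP-D3(BJ)/def2-SVP with the class's median added, as in eight of ten or more of these steps. Two distances for this step: 2.7 kcal/mol between its barriers at B3LYP-D3(BJ)/def2-SVP and at B3LYP-D3(BJ)/def2-TZVP as they stand, 0.3 kcal/mol once the median is added (29.2 kcal/mol): the latter is within the allowance. This step is not among the 244 steps counted. On the same geometries the more reliable ωB97M-V/def2-TZVP gives this step a barrier of 39.4 kcal/mol.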